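On seeing the structures the forecaster thought of sulfur and of the methyl carbon beside bromine as the atoms that should meet. The reaction as drawn is `C[S:7]Cc1c(F)c(F)c(F)c(F)c1F.[CH3:2][Br:5]>>C[S@+:7](Cc1c(F)c(F)c(F)c(F)c1F)[CH3:2].[Br-:5]`. As drawn, from left to right, this step is a bimolecular alkylation of a sulfide by an alkyl halide to a sulfonium salt. Partner A is `C[S:7]Cc1c(F)c(F)c(F)c(F)c1F`, which bears S7, and partner B is `[CH3:2][Br:5]`, which bears C2 and Br5. S7 bears two carbon groups: a methyl group and a methylene group that leads to a benzene ring with five fluorine atoms. C2 is a methyl carbon bonded to Br5. In the product S7 carries three carbon groups and a positive formal charge, and Br5 stands apart as a bromide anion. The S7-C2 bond forms and the C2-Br5 bond breaks.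

The forecaster reasoned that S7 would attack C2 from the side opposite Br5, and that Br5 would depart as bromide. It reasoned that the fluorinated ring would lower the electron density on S7 and make it a weaker nucleophile than the sulfur of a simple dimethyl sulfide. The methyl carbon was thought to be the easiest possible target for such an attack. The forecaster concluded that these two points would put the barrier somewhat above that of an analogous amine alkylation. The forecaster reasoned that a large second-row atom such as sulfur would keep S7-C2 longer at the transition state than in the final sulfonium ion. C2-Br5 was expected to be stretched beyond its starting length. The forecaster judged that bond making and bond breaking would be advanced to a like degree, and that the transition state would therefore be central.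

The calculation starts from the separate partners, whose frontier orbitals offer two possible pairings. The gap from the HOMO of partner A to the LUMO of partner B at B3LYP-D3(BJ)/ma-def2-SVP (with p functions on hydrogen), 5.9 eV, is smaller than the gap from the HOMO of partner B to the LUMO of partner A at B3LYP-D3(BJ)/ma-def2-SVP (with p functions on hydrogen), 6.5 eV. Between reactants and product the computed path passes through a saddle point with a single imaginary frequency of 446i cm-1. Along the path the bonds change in one stage. The three reacting atoms span an angle S7-C2-Br5 of 179° at the transition state.

Now the two bonds, each in turn. The bond that breaks begins as C2-Br5 at 1.97 Å at the reactant end of the path. The optimised structure of the saddle point has C2-Br5 at 2.48 Å at the transition state, and the forecast of 2.45 Å for C2-Br5 was 0.03 Å too short, which counts as a hit. The bond that forms ends as S7-C2 at 1.81 Å at the product end of the path. Its partial form in the same structure appears as S7-C2 at 2.41 Å at the transition state. The forecast of 2.35 Å for S7-C2 was 0.06 Å too short, which counts as a hit.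

Lengths leave open how far the electrons have moved, so the next questions concern charge and bond order. The bond orders are of Wiberg's kind, in the IAO basis and the charges are IAO charges, at B3LYP-D3(BJ)/ma-def2-SVP (with p functions on hydrogen). Br5 carries a charge of -0.11 e on Br5 at the reactant end of the path and then a charge of -0.62 e on Br5 at the transition state. C2 shows a charge of -0.41 e on C2 at the reactant end of the path and then a charge of -0.32 e on C2 at the transition state. Counted over whole molecules, partner A has given up 0.36 e of charge at the transition state, and partner B has taken up 0.36 e of charge at the transition state. The saddle structure also has a bond order of 0.43 for S7-C2 at the transition state and a bond order of 0.48 for C2-Br5. Measured against the two ends of the path, S7-C2 has made 43% of its change in bond order, and C2-Br5 has made 53% of its change in bond order. The two forming and breaking bonds have made 48% of their change in bond order on average, and the calculation gives a synchronicity of 0.90 at the transition state. The blind forecast that the transition state would be central holds: this is a central transition state.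

What remains is the energy of the step. What follows is electronic energy at ωB97M-V/def2-TZVP on geometries from B3LYP-D3(BJ)/ma-def2-SVP (with p functions on hydrogen) in a conductor-like polarizable continuum model of acetonitrile wherever nothing else is named, with each barrier counted from the separated molecules; the geometries were optimised in that medium too. Bending both partners into their saddle-point shapes carries a cost. The electronic distortion energy of partner B at B3LYP-D3(BJ)/ma-def2-SVP (with p functions on hydrogen) in a conductor-like polarizable continuum model of acetonitrile, 23.0 kcal/mol, is larger than that of partner A, 0.4 kcal/mol. Set against that cost stands an electronic interaction energy of -12.2 kcal/mol between the two distorted partners at the transition state at B3LYP-D3(BJ)/ma-def2-SVP (with p functions on hydrogen) in a conductor-like polarizable continuum model of acetonitrile. The overall balance of the step comes out as a -4.4 kcal/mol reaction energy in electronic energy between the separate, relaxed molecules of the two sides at ωB97M-V/def2-TZVP//B3LYP-D3(BJ)/ma-def2-SVP (with p functions on hydrogen) in a conductor-like polarizable continuum model of acetonitrile. A first figure for the climb is a barrier in electronic energy above the separated molecules at B3LYP-D3(BJ)/ma-def2-SVP (with p functions on hydrogen) in a conductor-like polarizable continuum model of acetonitrile that comes to 11.3 kcal/mol. The second figure for the same climb is a barrier in electronic energy above the separated molecules at ωB97M-V/def2-TZVP//B3LYP-D3(BJ)/ma-def2-SVP (with p functions on hydrogen) in a conductor-like polarizable continuum model of acetonitrile that comes to 17.6 kcal/mol. The blind forecast of 24.0 kcal/mol for the barrier in electronic energy above the separated molecules at ωB97M-V/def2-TZVP//B3LYP-D3(BJ)/ma-def2-SVP (with p functions on hydrogen) in a conductor-like polarizable continuum model of acetonitrile was 6.4 kcal/mol too high.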